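`CN1[CH2:3][CH:9]=[C:4](O[Si](C)(C)C)[CH2:6]1>>Cn1[cH:3][cH:9][c:4](O[Si](C)(C)C)[cH:6]1.[H][H]`

`CN1[CH2:3][CH:9]=[CH:4][CH2:6]1>>Cn1[cH:3][cH:9][cH:4][cH:6]1.[H][H]`

Read from left to right, both reactions drawn here are of one class: each is a loss of dihydrogen from a five-membered ring (a 1,4-elimination across the ring).

The trimethylsiloxy member and the hydrogen member share one frame: a five-membered ring of one nitrogen and four carbons, with a methyl group on the nitrogen and one carbon-carbon double bond in the ring. On either side of the nitrogen stands a ring methylene carbon, C3 and C6, and the double bond C9-C4 lies across the ring from the nitrogen. The bond changes are the same in both members. H3-C3 and C6-H6 break, and H3-H6 forms, which takes one hydrogen from each of the two methylene carbons. In the ring, C3-C9 rises to a double bond, C4-C6 rises to a double bond, and C9-C4 drops to a single bond. One group differs. C4 carries a hydrogen in the hydrogen member and a trimethylsiloxy group in the trimethylsiloxy member: an oxygen bonded to C4 and to a silicon with three methyl groups. C4 has no bond that forms or breaks, and its direct neighbour C6 is one of the two carbons that give up a hydrogen. C3, the other such carbon, lies two bonds from C4 by way of C9. The products are dihydrogen and a pyrrole ring that keeps the methyl group on its nitrogen and the group on C4.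

The zero of both barriers is the reactant at its lowest located minimum; every barrier below is an electronic energy at B3LYP-D3(BJ)/def2-SVP; which barrier is the lower is said only for gaps over 1.0 kcal/mol; one set of geometries, from the gas phase, serves both media.

The trimethylsiloxy member's barrier stands at 47.5 kcal/mol and the hydrogen member's at 45.2 kcal/mol in the gas phase; the gap is 2.3 kcal/mol, and the lower barrier is the hydrogen member's.

For the trimethylsiloxy member the barrier in a conductor-like polarizable continuum model of toluene is 46.7 kcal/mol, for the hydrogen member it is 44.5 kcal/mol, a gap of 2.2 kcal/mol with the hydrogen member as the lower.

The barriers move by -0.8 kcal/mol for the trimethylsiloxy member and by -0.7 kcal/mol for the hydrogen member between the gas phase and the conductor-like model of toluene: the gap (the hydrogen member's barrier less the trimethylsiloxy member's) goes from -2.3 kcal/mol to -2.2 kcal/mol and so moves by 0.1 kcal/mol.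

Among 213 counted pairs that 178 reactions of the class form, barriers move by 0.4 kcal/mol in the median, gaps by 0.1 kcal/mol, each taken without its sign; in eight of ten pairs the gap moves by 0.1 kcal/mol at most; counted over the 60 pairs whose gap is called in the gas phase: the same order in the conductor-like model of toluene in 53, the other order in none, too close to call in 7; this pair is one of those counted.

Should a further pair of this class come up, carry the gap over from the gas phase to the conductor-like model of toluene unchanged and allow 0.1 kcal/mol, which covers eight cases of ten; the barriers themselves move at least twice as far: 0.4 kcal/mol in the median against 0.1 kcal/mol; these numbers leave aside how near the continuum model comes to the truth.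

For this pair the gap's move is 0.1 kcal/mol: within the 0.1 kcal/mol that covers eight cases of ten; the hydrogen member has the lower barrier in the gas phase and in the conductor-like model of toluene alike: the order holds.

How often such an estimate holds was counted on some computed cases of the class; for further cases it may hold less often.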